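`C/[N:7]=[N+:9](\C)[N-:5]C(=O)C(F)(F)F.C[C:8]#[C:1]C(F)F`

Methyl groups sit on N7 and N9 of the three-nitrogen chain in `C/[N:7]=[N+:9](\C)[N-:5]C(=O)C(F)(F)F`. N9 carries the formal positive charge, and N5 carries the formal negative charge and a trifluoroacetyl group. The alkyne `C[C:8]#[C:1]C(F)F` has a methyl group on C8 and a difluoromethyl group on C1. The whole step as drawn is `C/[N:7]=[N+:9](\C)[N-:5]C(=O)C(F)(F)F.C[C:8]#[C:1]C(F)F>>C[N:7]1[N:9](C)[N:5](C(=O)C(F)(F)F)[C:8](C)=[C:1]1C(F)F`.

Two new bonds form, N7-C1 and N5-C8, so the product holds a ring of five atoms. In the same step, N7-N9 drops to a single bond and the triple bond C1-C8 becomes a double bond. The step drawn here, read from left to right, is a 1,3-dipolar cycloaddition of an azimine to an alkyne.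

How high is the barrier of this step? And how many different numbers can one saddle point carry? Unless something else is named, an energy here is an electronic energy at ωB97M-V/def2-TZVP on geometries from B3LYP-D3(BJ)/def2-SVP in the gas phase, and a barrier is counted from the complex of the two partners. The calculation gives a barrier in electronic energy above the complex of the two partners at ωB97M-V/def2-TZVP//B3LYP-D3(BJ)/def2-SVP in the gas phase that comes to 18.3 kcal/mol.

What happens to that figure when the bare electronic energy is replaced by other kinds of energy? Zero-point energy comes in next, and the step then has a barrier in electronic energy with zero-point energy above the complex of the two partners at ωB97M-V/def2-TZVP//B3LYP-D3(BJ)/def2-SVP in the gas phase that comes to 18.4 kcal/mol.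

The enthalpy of activation is the heat taken up at constant pressure in going from the starting point to the saddle point. For this step the value is a barrier in enthalpy above the complex of the two partners at ωB97M-V/def2-TZVP//B3LYP-D3(BJ)/def2-SVP in the gas phase that comes to 17.4 kcal/mol.

Where does free energy place the step? The harmonic treatment yields a barrier in free energy (harmonic, 1 atm) above the complex of the two partners at ωB97M-V/def2-TZVP//B3LYP-D3(BJ)/def2-SVP in the gas phase that comes to 21.7 kcal/mol. With the low modes handled separately, the step shows a barrier in free energy (low modes after Grimme, 1 atm) above the complex of the two partners at ωB97M-V/def2-TZVP//B3LYP-D3(BJ)/def2-SVP in the gas phase that comes to 20.3 kcal/mol.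

Does the standard state matter here? The harmonic treatment now yields a barrier in free energy (harmonic, 1 M) above the complex of the two partners at ωB97M-V/def2-TZVP//B3LYP-D3(BJ)/def2-SVP in the gas phase that comes to 21.7 kcal/mol. Its counterpart with the low modes handled separately is a barrier in free energy (low modes after Grimme, 1 M) above the complex of the two partners at ωB97M-V/def2-TZVP//B3LYP-D3(BJ)/def2-SVP in the gas phase that comes to 20.3 kcal/mol.

What do other methods give on the same geometries? The barrier in electronic energy above the complex of the two partners in the gas phase, always with the saddle point and the minima on both sides as optimised at B3LYP-D3(BJ)/def2-SVP, comes to 16.0 kcal/mol at B3LYP-D3(BJ)/def2-SVP, 18.7 kcal/mol at B3LYP/6-31G(d), 15.8 kcal/mol at PBE0-D3(BJ)/def2-TZVP, 19.3 kcal/mol at ωB97X-D/6-311+G(d,p) and 18.3 kcal/mol at ωB97M-V/def2-TZVP.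

How does each of these compare with the method that produced the geometries? For the smallest basis of the set, going from B3LYP-D3(BJ)/def2-SVP to B3LYP/6-31G(d)//B3LYP-D3(BJ)/def2-SVP, in electronic energy in the gas phase, raises the barrier, counted from the complex of the two partners, by 2.6 kcal/mol (this shift includes the effect of dropping the dispersion correction). Next, going from B3LYP-D3(BJ)/def2-SVP to PBE0-D3(BJ)/def2-TZVP//B3LYP-D3(BJ)/def2-SVP, in electronic energy in the gas phase, moves the barrier, counted from the complex of the two partners, by 0.2 kcal/mol, which counts as about the same. Finally, going from B3LYP-D3(BJ)/def2-SVP to ωB97X-D/6-311+G(d,p)//B3LYP-D3(BJ)/def2-SVP, in electronic energy in the gas phase, raises the barrier, counted from the complex of the two partners, by 3.3 kcal/mol.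

Where does the step lead once the ring has closed? The step has a reaction energy in electronic energy between the minima at the two ends of the path at B3LYP-D3(BJ)/def2-SVP in the gas phase that comes to -46.7 kcal/mol. The step has a reaction energy in electronic energy between the minima at the two ends of the path at ωB97M-V/def2-TZVP//B3LYP-D3(BJ)/def2-SVP in the gas phase that comes to -47.6 kcal/mol.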